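Look at what sits on the reacting atoms in `COC(=O)CC[C:2]#[CH:5].C[S:6][OH:1]>>COC(=O)CC[C:2](=[CH2:5])[S@@:6](C)=[O:1]`. C2 carries a chain of two methylene groups that ends in a methyl ester, and C5, at the end of the triple bond, carries one hydrogen. S6 carries a methyl group and O1, and O1 carries H1.

The step drawn here, read from left to right, is a syn addition of a sulfenic acid to an alkyne over five centres, giving the vinyl sulfoxide.

What are the molecules? On the left you have an alkyne with its triple bond at the chain end, and beside it a sulfenic acid with a methyl group on sulfur. On the right you have one molecule, `[CH2:5]=[C:2](CCC(=O)OC)[S@@:6](C)=[O:1]`. Which bonds are new there? Two: C5-H1 and C2-S6. Which bond is gone? O1-H1, and H1 passes from O1 to C5. What do you see at the two carbons? C5-C2 is drawn triple on the left and double on the right. C5 is now a methylene end, with the former H1 beside its original hydrogen, and C2 is bonded to C5, S6 and the chain. And at sulfur? S6 is bonded to C2, the methyl group and O1, with O1 drawn double to it, and the drawing gives S6 one fixed configuration.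

Both levels are run on one set of geometries, from B3LYP-D3(BJ)/def2-SVP; electronic energies in the gas phase are used throughout; reaction energies are differences between the separate, relaxed molecules of the two sides. The reaction energy of this step is -27.5 kcal/mol at B3LYP-D3(BJ)/def2-SVP, -32.8 kcal/mol at B3LYP-D3(BJ)/def2-TZVP: the reaction energy shifts by -5.3 kcal/mol. Among the 289 steps counted for this class, the shift has its median at -5.9 kcal/mol; -6.6 kcal/mol to -4.5 kcal/mol holds eight of ten; this step is among those counted and lies inside that span. Given a further step of the class, the reaction energy at B3LYP-D3(BJ)/def2-TZVP is estimated as the one at B3LYP-D3(BJ)/def2-SVP less 5.9 kcal/mol; the margin is 1.4 kcal/mol (how far the span above reaches from its median); the margin is on the shift between the two levels alone, not on how accurate either level is. Applied to this step, the rule turns -27.5 kcal/mol into -33.4 kcal/mol (less 5.9 kcal/mol); the value computed at B3LYP-D3(BJ)/def2-TZVP is -32.8 kcal/mol, 0.6 kcal/mol away, inside the margin.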